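Start with the groups, as drawn in `O1[C@@H]2[C@H]1[CH2:5][C@@H:1]2[OH:8]>>O1[C@@H]([CH:1]=[O:8])[C@H]1[CH3:5]`. C1 bears the hydroxyl group, O8 with H8 on it, plus one hydrogen of its own. Next to C1 stand C5, a methylene carbon, and one carbon of an epoxide. A class means here the same pattern of bonds that form, break or change their order, between the same elements; its members are steps of two public data sets, computed anew.

The reactant `[OH:8][C@H:1]1[CH2:5][C@H]2O[C@@H]12` is a cyclobutanol with an epoxide fused onto it. Its four-membered carbocycle runs through C1, C5 and the two epoxide carbons, and those two carbons share a three-membered ring with the epoxide oxygen. One epoxide carbon is bonded to C1, the other to C5. Neither side of the reaction carries a formal charge, and reactant and product are isomers.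

Two bonds break: O8-H8 and C1-C5. C1-C5 belongs to the four-membered carbocycle and lies outside the epoxide. One bond forms, C5-H8, and O8-C1 rises to a double bond. H8 passes from O8 to C5 in the same step that opens the carbocycle at C1-C5. At the saddle point the reacting atoms C1, O8, H8 and C5 form a ring of four atoms. The epoxide oxygen and its two carbons stand outside this list of changes, and all three bonds of that ring are still there as drawn on the product side.

New in `[CH3:5][C@H]1O[C@H]1[CH:1]=[O:8]`: a formyl group on one epoxide carbon, C1 with O8, and a methyl group on the other, C5 with the former H8. The four-membered carbocycle is gone.

Barriers from the minimum at the reactant end of the path, in electronic energy, in the gas phase, on geometries optimised at B3LYP-D3(BJ)/def2-SVP. This step's barrier reads 79.1 kcal/mol at M06-2X/def2-TZVP and 78.8 kcal/mol at ωB97M-V/def2-TZVP, a move by -0.3 kcal/mol. For that change the class's median is -0.3 kcal/mol over 194 steps computed alike; eight of ten lie between -1.2 kcal/mol and 0.0 kcal/mol; this step lies inside that span. The class's median move, -0.3 kcal/mol, is small: what counts on a next step of this class computed alike is the allowance: the barrier at M06-2X/def2-TZVP with the median added came within 0.9 kcal/mol of the barrier at ωB97M-V/def2-TZVP in eight of ten or more of these steps. For this step the sum is 78.8 kcal/mol and the barrier at ωB97M-V/def2-TZVP 78.8 kcal/mol: 0.0 kcal/mol apart, within the allowance; taken as it is, the barrier at M06-2X/def2-TZVP misses that at ωB97M-V/def2-TZVP by 0.3 kcal/mol; this step is itself among the 194 steps counted.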